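`C/[CH:5]=[CH:4]/[CH2:13][O:12][c:11]1[cH:1][cH:3][c:10](C(F)F)[cH:7][cH:6]1`

C5 of the butenyl chain bears a methyl group and is doubly bonded to C4, while C13, the methylene carbon next to C4, carries the ether oxygen O12. O12 links the chain to the ring carbon C11, which is flanked by C1 and C6, each with one hydrogen. The difluoromethyl group stands on C10, across the ring from C11, with C3 and C7 between them. The step as drawn is `C/[CH:5]=[CH:4]/[CH2:13][O:12][c:11]1[cH:1][cH:3][c:10](C(F)F)[cH:7][cH:6]1>>C[C@H:5]([CH:4]=[CH2:13])[C@H:1]1[C:11](=[O:12])[CH:6]=[CH:7][C:10](C(F)F)=[CH:3]1`. Comparing the two sides, the chain leaves oxygen at C13 and reaches the ring at C1 through its other end, C5. C1-C5 forms and O12-C13 breaks. In the chain, C13-C4 rises to a double bond and C4-C5 drops to a single bond, so C5 becomes a branch point bearing the methyl group and a terminal vinyl group. At the oxygen, C11-O12 rises to a double bond, so C11 becomes a ketone carbon, and C1-C11 and C11-C6 drop to single bonds. C1-C3 drops to a single bond too, which leaves C1 with four single bonds: to its hydrogen, C3, C5 and C11. The rest of the ring settles into two double bonds: C3-C10 and C7-C6 each rise to a double bond, and C10-C7 drops to a single bond. The difluoromethyl group thus stands on a doubly bonded carbon in the product, and C1 and C5 are both stereocentres there. The atoms C1, C11, O12, C13, C4 and C5 make up the ring of reacting atoms at the saddle point, and in the optimised structure that ring is a chair. Energies are electronic, at B3LYP-D3(BJ)/def2-SVP; the barrier is counted from the minimum at the reactant end of the path; each number in a solvent rests on single points at the gas-phase geometries and is set against the gas phase; 0.5 kcal/mol or less counts as about the same. The calculation gives this step a barrier of 33.7 kcal/mol in the gas phase. In acetonitrile the conductor-like model lowers the barrier by 2.0 kcal/mol and SMD lowers it by 1.1 kcal/mol. In toluene the conductor-like model lowers the barrier by 1.1 kcal/mol and SMD lowers it by 0.3 kcal/mol: the second counts as about the same as in the gas phase. Acetonitrile leaves the barrier 0.9 kcal/mol below where toluene leaves it, both in the conductor-like model. The charges are IAO charges. The labelled atoms as drawn are the ring carbons C1, C3, C6, C7, C10 and C11, the chain carbons C4, C5 and C13, and the oxygen O12; at them C1-C5 forms, O12-C13 breaks, C11-O12, C13-C4, C3-C10 and C7-C6 rise to double bonds, and C1-C11, C4-C5, C1-C3, C11-C6 and C10-C7 drop to single bonds. At the transition state the labelled atoms bear 0.23 e more charge, signs aside, than at the reactant end of the path. Take 100 steps computed alike whose labelled atoms bear over 0.10 e more charge, signs aside, at the transition state: acetonitrile in the conductor-like model lowers the barrier in 64 of them, leaves it about the same in 20 and raises it in 16; this step is among the 64 with the lower barrier; in SMD acetonitrile lowers this step's barrier.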